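Look at `[CH2:6]=[CH:2][CH2:4][O:12][c:1]1[cH:3][cH:9][c:10](-c2cccnc2)[cH:11][cH:7]1` as drawn and start with what sits on the reacting atoms. An allyl group hangs on the ether oxygen O12: its methylene end C4 is bonded to O12, its middle carbon is C2, and its terminal alkene carbon C6 stands at the other end. O12 sits on the ring carbon C1. Next to C1 stands C3, which carries a hydrogen. A pyridyl ring sits on C10, straight across the benzene ring from C1, and C9 stands between C10 and C3.

What has to happen? O12-C4 breaks and a new bond C3-C6 forms. C1-O12 rises to a double bond, C4-C2 rises to a double bond, and C2-C6 drops to a single bond. The product is `[CH2:4]=[CH:2][CH2:6][C@@H:3]1[CH:9]=[C:10](c2cccnc2)[CH:11]=[CH:7][C:1]1=[O:12]`, with a ketone at C1 and the allyl group now on C3. Written with labels, the step is `c1cncc(-[c:10]2[cH:9][cH:3][c:1]([O:12][CH2:4][CH:2]=[CH2:6])[cH:7][cH:11]2)c1>>c1cncc([C:10]2=[CH:9][C@@H:3]([CH2:6][CH:2]=[CH2:4])[C:1](=[O:12])[CH:7]=[CH:11]2)c1`.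

Where, then, is the fork? The bonds are the same on both paths. The atoms O12, C4, C2, C6, C3 and C1 form a ring of six at the transition state. The two paths go by the names chair and boat.

Which would you pick from the structures alone? The forecaster reasoned that the chair would hold the allyl fragment staggered over the ring, with the forming and breaking bonds well aligned. The forecaster argued that the boat would eclipse the ends of the allyl group with the ring and would set C2 over the ring near C1 and C3, with repulsion against the pi system. The forecaster thought that the rigid planar ring would shrink the gap between the two paths, since both arrangements would have to accommodate it. The pyridyl group on C10 should touch both paths equally, since it would stay remote from the reacting centres. The forecaster expected that the chair path would have the lower barrier, and it guessed a size for the gap.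

What follows is electronic energy at ωB97M-V/def2-TZVP on geometries from B3LYP-D3(BJ)/def2-SVP in the gas phase wherever nothing else is named, with each barrier counted from the reactant at its lowest located minimum. On the order of the two barriers, the blind forecast that the chair path would have the lower barrier holds: the barrier in electronic energy above the reactant at its lowest located minimum at ωB97M-V/def2-TZVP//B3LYP-D3(BJ)/def2-SVP in the gas phase on the chair path, 40.8 kcal/mol, is lower than that on the boat path, 45.5 kcal/mol. The blind forecast of 3.5 kcal/mol for the gap by which the chair path would lie below the other, both barriers taken in electronic energy above the reactant at its lowest located minimum at ωB97M-V/def2-TZVP//B3LYP-D3(BJ)/def2-SVP in the gas phase, came out 1.2 kcal/mol too small, which counts as a hit. In the calculation, the barrier in electronic energy above the reactant at its lowest located minimum at ωB97M-V/def2-TZVP//B3LYP-D3(BJ)/def2-SVP in the gas phase of the chair path lies 4.7 kcal/mol below that of the boat path, and the chair path is favoured over the boat path, of the paths computed. Set beside that, the barrier in electronic energy above the reactant at its lowest located minimum at B3LYP-D3(BJ)/def2-SVP in the gas phase on the boat path, 38.2 kcal/mol, is higher than that on the chair path, 34.9 kcal/mol.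

What about the end of the step? Both paths lead to the same drawn product. The reaction energy in electronic energy between the separate, relaxed molecules of the two sides at ωB97M-V/def2-TZVP//B3LYP-D3(BJ)/def2-SVP in the gas phase on the boat path, 9.8 kcal/mol, and that on the chair path, 9.8 kcal/mol, are about the same.

Now to the saddle points themselves. By bond order is meant the Wiberg bond order in the IAO basis, by charge the IAO charge, at B3LYP-D3(BJ)/def2-SVP. Do the charges on the reacting atoms set the paths apart? The two paths are about the same in the charge on C3, the charge on O12, the charge on C4 and the charge on C6, all at the transition state.

How far apart are the reacting atoms at each saddle point? The optimised structure has 2.21 Å for C3-C6 and 2.16 Å for O12-C4 at the chair transition state. O12-C4 is further along than C3-C6 at the chair transition state. The other path comes to 2.28 Å for C3-C6 and 2.23 Å for O12-C4 at the boat transition state. O12-C4 is further along than C3-C6 at the boat transition state. And where on the way does each saddle point lie? The transition state is central in both paths.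

Put side by side, C3-C6 at the boat transition state, 2.28 Å, is longer than that bond at the chair transition state, 2.21 Å. For the breaking bond, O12-C4 at the chair transition state, 2.16 Å, is shorter than that bond at the boat transition state, 2.23 Å.

Does the O12-C4 distance go along with the barrier here?

In this pair the lower barrier in electronic energy above the reactant at its lowest located minimum at ωB97M-V/def2-TZVP//B3LYP-D3(BJ)/def2-SVP in the gas phase goes with the shorter O12-C4 distance at the transition state.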